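How far along its path does the saddle point of this step lie, and where does that place the step among others of its class?

At the reactant end of the path, with every bond still as drawn, the reaction stands like this: `C[C:9]1=[C:4](c2ccccc2Cl)[C@H:6]2CC[C@@H:1]1[C:5]2=[O:3]>>C[C:9]1=[CH:1]CC[CH:6]=[C:4]1c1ccccc1Cl.[C-:5]#[O+:3]`. The step drawn here, read from left to right, is a cheletropic loss of carbon monoxide from a cyclic ketone to a diene.

The left side is one molecule, `C[C:9]1=[C:4](c2ccccc2Cl)[C@H:6]2CC[C@@H:1]1[C:5]2=[O:3]`, a bicyclic ketone. Its six-membered carbocycle runs through C9, C4, C6, two methylene groups and C1, and the double bond of that ring joins C4 and C9. The carbonyl carbon C5 spans C1 and C6 as a one-carbon bridge, and O3 is its carbonyl oxygen. Two five-membered rings share this bridge: one passes through C5, C6, C4, C9 and C1, the other through C5, C6, the two methylene groups and C1.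

The groups at these atoms are easily read off. C9 carries a methyl group. C4 carries a phenyl ring with a chlorine ortho to the point of attachment. C1 and C6 are the bridgehead carbons; each bears one hydrogen and one methylene group of the two-carbon bridge. C5 carries no hydrogen, and its three neighbours are C1, C6 and O3.

The right side holds two molecules. The diene `C[C:9]1=[CH:1]CC[CH:6]=[C:4]1c1ccccc1Cl` keeps the six-membered ring, with the methyl group still on C9 and the chlorophenyl group still on C4, while C1 and C6 each hold one hydrogen and remain linked through the two methylene groups. The second molecule, `[C-:5]#[O+:3]`, is carbon monoxide, made of C5 and O3.

Two bonds break, C6-C5 and C1-C5, and they are the two bonds that tie the carbonyl carbon to the ring. As drawn, the two differ in their surroundings: C6-C5 ends at the carbon next to the aryl-bearing C4, and C1-C5 ends at the carbon next to the methyl-bearing C9. In the ring, C6-C4 rises to a double bond, C9-C1 rises to a double bond, and C4-C9 drops to a single bond. C5-O3 rises to a triple bond.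

Counted from the minimum at the reactant end of the path, the energies are electronic, at B3LYP-D3(BJ)/def2-SVP in the gas phase; how far a bond has come is measured by the share made of its change in Wiberg bond order from end to end of the path. The barrier comes to 36.0 kcal/mol, the reaction energy to +9.5 kcal/mol. The saddle point has C6-C5 at 2.05 Å (bond order 0.43) and C1-C5 at 2.14 Å (bond order 0.38). There the two breaking bonds have come 57% of their way on the mean; in its class, 333 steps computed alike, the median is 58% and eight of ten lie between 56% and 60%: this step lies at the lower edge of that span, within a point of its end. Up to a reaction energy of +28.4 kcal/mol, their median, these steps make up the less uphill half, with saddle points at a median of 57%; the other half at 58%: within a point of each other: in this class the two halves do not part; this step is of the less uphill half. The 87 classes computed alike, cut in three by their median reaction energies: in the most downhill third (-107.9 kcal/mol to -31.5 kcal/mol) the classes' saddle points lie at a median of 27%, in the middle third at 39%, in the third at the uphill end (-9.5 kcal/mol to +39.7 kcal/mol) at 51%; this step's class, at +28.4 kcal/mol, is of the last third; for related steps textbooks know this direction, the more downhill the earlier the saddle point, as the Hammond postulate. On a next step of this step's class allow for 2 points to either side of the class's median: eight of ten or more of its steps lie within that.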